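`c1ccc([C:2]#[N+:1][S-:8])cc1.C[C:4](C)=[CH2:5]`

A phenyl group sits on C2. N1 stands next to C2, joined by a triple bond, and S8 hangs on N1 with a formal negative charge. So three atoms, C2, N1 and S8, make a chain. On the other partner, two methyl groups sit on C4, and C5 is a bare methylene end.

I write the step out: `c1ccc([C:2]#[N+:1][S-:8])cc1.C[C:4](C)=[CH2:5]>>C[C:4]1(C)[S:8][N:1]=[C:2](c2ccccc2)[CH2:5]1`.

As drawn, from left to right, this step is a 1,3-dipolar cycloaddition of a nitrile sulfide to an alkene.

Two bonds form: C2-C5 and S8-C4. The product is a five-membered ring. C5-C4 drops to a single bond. C2-N1 is drawn triple on the left and double on the right. The phenyl group stays on C2, and the two methyl groups stay on C4.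

What height should I pencil in for the barrier? The forecaster reasoned that the alkene was unactivated. It reasoned that neither orbital combination would give a strong push. It expected the phenyl group to keep the dipole reactive. It pictured an early, asynchronous transition state with the carbon-carbon bond leading, and it expected that to keep the barrier down.

And the energy of the whole step? The forecaster argued that a weak alkene pi bond and a high-energy dipole were being traded for two sigma bonds. It reasoned that the ring would hold a conjugated imine. It expected the carbon-sulfur bond to give back less than the bond of an oxygen dipole would. It still expected a strongly exothermic step.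

Now I need real numbers. The level is ωB97M-V/def2-TZVP//B3LYP-D3(BJ)/def2-SVP in the gas phase, the energies are given in electronic energy and a barrier is counted from the separated molecules, unless something else is named.

The calculation finds an 11.4 kcal/mol barrier in electronic energy above the separated molecules at ωB97M-V/def2-TZVP//B3LYP-D3(BJ)/def2-SVP in the gas phase.

The blind forecast of 8.0 kcal/mol for the barrier in electronic energy above the separated molecules at ωB97M-V/def2-TZVP//B3LYP-D3(BJ)/def2-SVP in the gas phase was 3.4 kcal/mol too low.

That is the bare electronic picture, and I go on from it one kind of energy at a time. With zero-point energy included, I have a 12.3 kcal/mol barrier in electronic energy with zero-point energy above the separated molecules at ωB97M-V/def2-TZVP//B3LYP-D3(BJ)/def2-SVP in the gas phase.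

Enthalpy comes next, with an 11.9 kcal/mol barrier in enthalpy above the separated molecules at ωB97M-V/def2-TZVP//B3LYP-D3(BJ)/def2-SVP in the gas phase.

The free energy of activation is the difference in free energy between the saddle point and the starting state.

The harmonic treatment gives a 23.8 kcal/mol barrier in free energy (harmonic, 1 atm) above the separated molecules at ωB97M-V/def2-TZVP//B3LYP-D3(BJ)/def2-SVP in the gas phase.

I switch the treatment of the low modes and get a 24.5 kcal/mol barrier in free energy (low modes after Grimme, 1 atm) above the separated molecules at ωB97M-V/def2-TZVP//B3LYP-D3(BJ)/def2-SVP in the gas phase.

I go back to the harmonic modes, switch the standard state, and land on a 21.9 kcal/mol barrier in free energy (harmonic, 1 M) above the separated molecules at ωB97M-V/def2-TZVP//B3LYP-D3(BJ)/def2-SVP in the gas phase.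

With both switches made, I reach a 22.6 kcal/mol barrier in free energy (low modes after Grimme, 1 M) above the separated molecules at ωB97M-V/def2-TZVP//B3LYP-D3(BJ)/def2-SVP in the gas phase.

Where does the step lead?

I find a reaction energy of -45.6 kcal/mol in electronic energy between the minima at the two ends of the path at ωB97M-V/def2-TZVP//B3LYP-D3(BJ)/def2-SVP in the gas phase.

I also note a reaction energy of -36.2 kcal/mol in electronic energy between the minima at the two ends of the path at B3LYP-D3(BJ)/def2-SVP in the gas phase.

I finish with a reaction energy of -50.9 kcal/mol in electronic energy between the separate, relaxed molecules of the two sides at ωB97M-V/def2-TZVP//B3LYP-D3(BJ)/def2-SVP in the gas phase.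

The blind forecast of -48.0 kcal/mol for the reaction energy in electronic energy between the separate, relaxed molecules of the two sides at ωB97M-V/def2-TZVP//B3LYP-D3(BJ)/def2-SVP in the gas phase was 2.9 kcal/mol too high.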